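`C/[CH:5]=[N+:7](/C)[O-:6].c1coc(C[C:3]#[CH:4])n1>>C[C@H:5]1[N:7](C)[O:6][CH:4]=[C:3]1Cc1ncco1`

`C/[CH:5]=[N+:7](/C)[O-:6].c1cc(C[C:3]#[CH:4])co1>>C[C@H:5]1[N:7](C)[O:6][CH:4]=[C:3]1Cc1ccoc1`

The two reactions drawn here belong to one class: read from left to right, each is a 1,3-dipolar cycloaddition of a nitrone to an alkyne.

What stays the same in both reactions is the nitrone and the alkyne end. The nitrone carries a methyl group and a hydrogen on C5, and a methyl group and O6 on N7, with C5 double-bonded to N7. Its partner is a terminal alkyne: C4 carries a hydrogen, and C3 carries a methylene carbon, which in turn carries a ring. In both the oxazol-2-yl member and the 3-furyl member, C5-C3 forms and O6-C4 forms, and no bond breaks as drawn. C5-N7 drops to a single bond, and C3-C4 goes from a triple to a double bond. The one change is the ring on the methylene: an oxazol-2-yl group in the oxazol-2-yl member, joined through the carbon between its ring oxygen and ring nitrogen, and a 3-furyl group in the 3-furyl member, joined through a carbon one atom removed from its ring oxygen. This group stands on no reacting atom and next to none: the methylene lies between it and C3. Each product is a five-membered ring of C5, N7, O6, C4 and C3, with a double bond C3-C4, methyl groups on C5 and N7, and the methylene with its group on C3.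

All barriers here are electronic energies in the gas phase; two barriers that lie 1.0 kcal/mol or less apart count as too close to call; no structure is optimised anew for either level: the geometries are those of B3LYP-D3(BJ)/def2-SVP; a barrier means, for both members, the height above the separated molecules.

The oxazol-2-yl member comes to a barrier of 7.7 kcal/mol at B3LYP-D3(BJ)/def2-SVP, the 3-furyl member to one of 9.1 kcal/mol: the oxazol-2-yl member has the lower barrier, by 1.4 kcal/mol.

At ωB97M-V/def2-TZVP one finds a barrier of 13.4 kcal/mol for the oxazol-2-yl member and of 14.5 kcal/mol for the 3-furyl member: the oxazol-2-yl member has the lower barrier, by 1.1 kcal/mol.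

The barriers move by +5.7 kcal/mol for the oxazol-2-yl member and by +5.4 kcal/mol for the 3-furyl member between B3LYP-D3(BJ)/def2-SVP and ωB97M-V/def2-TZVP; with its sign, as the 3-furyl member's barrier less the oxazol-2-yl member's, the gap reads +1.4 kcal/mol and then +1.1 kcal/mol: a move of 0.3 kcal/mol.

Across 258 counted pairs of 264 reactions in this class, the sizes of the moves have these medians: 4.9 kcal/mol for a barrier, 0.5 kcal/mol for a gap; for eight of ten gaps the move is 1.0 kcal/mol or less; counted over the 180 pairs whose gap is called at B3LYP-D3(BJ)/def2-SVP: the same order at ωB97M-V/def2-TZVP in 148, the other order in 1, too close to call in 31; this pair is one of those counted.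

Where a further pair of the class comes in, the estimate of the gap at ωB97M-V/def2-TZVP is the gap at B3LYP-D3(BJ)/def2-SVP, to within 1.0 kcal/mol in eight cases of ten; a single barrier is another matter: its median move, 4.9 kcal/mol, is at least twice the gap's, 0.5 kcal/mol; how true either level is lies outside these numbers.

With 0.3 kcal/mol, the move of this pair's gap lies within the allowance of 1.0 kcal/mol; the pair's order holds: the oxazol-2-yl member has the lower barrier at B3LYP-D3(BJ)/def2-SVP and at ωB97M-V/def2-TZVP.

How often such an estimate holds was counted on some computed cases of the class; for further cases it may hold less often.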